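`C[C@H:8](c1ccoc1)[OH:9].C1C[C:6](=[O:7])C1>>C[C:8](c1ccoc1)=[O:9].C1C[CH:6]([OH:7])C1`

`C[C@H:8](c1ncco1)[OH:9].C1C[C:6](=[O:7])C1>>C[C:8](c1ncco1)=[O:9].C1C[CH:6]([OH:7])C1`

The pair shown is made of two reactions of a single class: from left to right as drawn, an uncatalysed transfer of two hydrogens from an alcohol to a carbonyl group each time.

Both reactions share one partner: cyclobutanone stands on each left-hand side and cyclobutanol on each right-hand side. Beside cyclobutanone, each left-hand side holds a secondary alcohol, whose carbon C8 bears H8, a methyl group, a ring and the hydroxyl oxygen O9 with its H9. Beside cyclobutanol, each right-hand side holds the methyl ketone with C8 as its carbonyl carbon. In both members the right-hand side has two bonds that the left-hand side lacks, H8-C6 and H9-O7, and two bonds are gone, H8-C8 and O9-H9. C8-O9 rises to a double bond, and C6-O7, the carbonyl bond of cyclobutanone, drops to a single bond. The one group changed is the ring on C8. In the 3-furyl member, C8 is attached to a furan ring at a carbon one atom removed from the ring oxygen. In the oxazol-2-yl member, C8 is attached to an oxazole ring at the carbon between the ring nitrogen and the ring oxygen. On both sides of each reaction this group stands directly on C8, an atom whose bonds change, while C6 and O7 belong to the other molecule.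

The reaction energies compared are electronic ones, for the gas phase; two reaction energies within 1.0 kcal/mol of each other are too close to call; otherwise the more negative one is named as the lower; right-hand side less left-hand side, taken between the separate, relaxed molecules of the two sides: that is either member's reaction energy; reactants and products keep the structures optimised at B3LYP-D3(BJ)/def2-SVP, at whichever level their energy is computed.

At B3LYP-D3(BJ)/def2-SVP, -2.6 kcal/mol is computed as the reaction energy of the 3-furyl member, 2.2 kcal/mol as that of the oxazol-2-yl member, so that the 3-furyl member lies 4.8 kcal/mol lower.

The 3-furyl member's reaction energy at B3LYP-D3(BJ)/def2-TZVP amounts to -2.6 kcal/mol, the oxazol-2-yl member's to 2.4 kcal/mol: the 3-furyl member is lower in reaction energy by 5.0 kcal/mol.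

The oxazol-2-yl member's reaction energy less the 3-furyl member's equals the energy of an exchange on paper, in which the oxazol-2-yl member's reaction runs forwards and the 3-furyl member's backwards.

The step from B3LYP-D3(BJ)/def2-SVP to B3LYP-D3(BJ)/def2-TZVP changes the reaction energy of the 3-furyl member by 0.0 kcal/mol and that of the oxazol-2-yl member by +0.2 kcal/mol; that takes the difference from +4.8 kcal/mol to +5.0 kcal/mol: a change of 0.2 kcal/mol.

For this class the count runs over 249 pairs, which draw on 225 reactions: by size, reaction energies shift by 1.0 kcal/mol in the median and differences change by 0.4 kcal/mol; eight in ten differences change by no more than 0.8 kcal/mol; a lower member can be named at B3LYP-D3(BJ)/def2-SVP in 157 pairs: at B3LYP-D3(BJ)/def2-TZVP the same member is lower in 146, the other in none, and the call is too close in 11; this pair is part of that count.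

If the pair is a new one of this class, the difference at B3LYP-D3(BJ)/def2-TZVP can be put equal to the one at B3LYP-D3(BJ)/def2-SVP, a rule that is off by 0.8 kcal/mol or less eight times out of ten; in 146 of the 157 ranked pairs the lower member stays the same; one reaction energy alone shifts by 1.0 kcal/mol in the median, at least double the 0.4 kcal/mol of a difference; the counts compare one setting with the other and give no verdict on either level.

For this pair the rule is off by 0.2 kcal/mol, a miss within the 0.8 kcal/mol that covers eight pairs in ten; the ranking is the same both times: the 3-furyl member lies lower at B3LYP-D3(BJ)/def2-SVP and at B3LYP-D3(BJ)/def2-TZVP.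

How often such an estimate holds was counted on some computed cases of the class; for further cases it may hold less often.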